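`N#CC[C:8]#[N+:3][CH-:1][C:4]1=[C:7]([CH3:2])CCCC1`

The bond to make and the bond to break both involve H2 in `N#CC[C:8]#[N+:3][CH-:1][C:4]1=[C:7]([CH3:2])CCCC1>>N#CC/[CH:8]=[N:3]/[CH:1]=[C:4]1/CCCC[C:7]1=[CH2:2]`: H2-C8 forms and H2-C2 breaks. The step drawn here, read from left to right, is a [1,6] shift of hydrogen from a methyl group, cis to the dipole on the far carbon of the vinyl group, to the nitrile carbon of a C-vinyl nitrile ylide, giving a 2-azatriene. The reactant is a cyclohexene whose two alkene carbons, C4 and C7, each carry a substituent. C7 holds the methyl group, whose carbon is C2 and whose three hydrogens include H2. C4 holds C1, a carbon with one hydrogen and the negative charge. C1 is bonded to N3, which has the positive charge and a triple bond to C8, and C8 carries a cyanomethyl group and no hydrogen. H2 passes from C2 to C8, which then has one hydrogen and a double bond to N3, and the product has no formal charges. C2-C7 rises to a double bond, leaving C2 as a methylene end outside the ring. C4-C1 rises to a double bond, also outside the ring. C7-C4 drops to a single bond, and the product's two carbon-carbon double bonds start from neighbouring ring carbons. A barrier is counted from the reactant at its lowest located minimum; the level is B3LYP-D3(BJ)/def2-SVP throughout, and the kind of energy is electronic; nothing was optimised in a solvent model: the gas-phase geometries are kept, and the energy in such a model is computed on them as they are. From the gas phase to a conductor-like polarizable continuum model of toluene this step's barrier goes from 15.8 kcal/mol to 16.9 kcal/mol; the shift with the change of medium is +1.1 kcal/mol. In the class as counted, 166 steps, a median shift of +0.6 kcal/mol is found, and a span of +0.4 kcal/mol to +0.8 kcal/mol for eight of ten; this step is one of the counted; it lies above that span. If a further step of this class is in question, the estimate of the barrier in the conductor-like model of toluene is the value in the gas phase plus 0.6 kcal/mol, in most cases within 0.2 kcal/mol, the farthest that the span runs from its median; that margin is on the change of medium alone. Taking this step as the case, 15.8 kcal/mol plus 0.6 kcal/mol is 16.4 kcal/mol, and the calculation in the conductor-like model of toluene has 16.9 kcal/mol; the two lie 0.5 kcal/mol apart, outside the margin; with nothing added the gap would be 1.1 kcal/mol.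

How often such an estimate holds was counted on some computed cases of the class; for further cases it may hold less often.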